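`CC(=O)[C:4](C)=[N+:9]=[N-:7].[CH:6]#[CH:2]`

The forecaster thought at once of a three-atom unit adding across a triple bond. I follow that thought before I look at any number. The forecaster reasoned that the barrier would depend on how the frontier orbitals of the two molecules meet and on the cost of bending two linear pieces toward each other. It reasoned that the acetyl group on C4 would pull electron density away from that carbon and damp the three-atom unit. The forecaster judged that the alkyne, which carries nothing but hydrogen, would offer no help of its own. It thought that the filled orbital on C4 would donate into the empty orbital of the alkyne, and that the carbon-carbon contact should therefore be the tighter of the two at the saddle point. The forecaster expected the cost of bringing two molecules together to add to the climb. It pictured both new bonds as still stretched and the alkyne as only partly bent, and it concluded that the transition state would be central.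

Now I read the drawing myself. I fix the names: partner A is `CC(=O)[C:4](C)=[N+:9]=[N-:7]`, which bears C4, N7 and N9, and partner B is `[CH:6]#[CH:2]`, which bears C2 and C6. The whole change is `CC(=O)[C:4](C)=[N+:9]=[N-:7].[CH:6]#[CH:2]>>CC(=O)[C@@:4]1(C)[N:9]=[N:7][CH:2]=[CH:6]1`. C4-C6 forms. N7-C2 forms. That closes a ring, and the product `CC(=O)[C@:4]1(C)[CH:6]=[CH:2][N:7]=[N:9]1` has five ring atoms as drawn. C4 keeps its methyl group and its acetyl group. The triple bond C6-C2 drops to a double bond, and the double bond C4-N9 drops to a single bond. I commit to that bookkeeping and move on.

Next question: how close are the ends at the saddle point? I take the carbon end. The optimised structure has a C4-C6 distance of 2.21 Å at the transition state. On this distance, the forecast of 2.25 Å for C4-C6 is 0.04 Å longer than the calculated value and counts as a hit. Then the nitrogen end. Here I find an N7-C2 distance of 2.25 Å. The forecast of 2.45 Å for N7-C2 is 0.20 Å longer than the calculated value. For scale, the same two contacts end as a C4-C6 distance of 1.50 Å at the product end of the path and an N7-C2 distance of 1.43 Å.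

Is this a true saddle point? The vibrational analysis shows a single imaginary frequency of 499i cm-1. In that motion C4-C6 makes up 58% of the stretching of the two forming bonds in the imaginary mode, and N7-C2 makes up 42% of the stretching of the two forming bonds in the imaginary mode.

Now the bonding itself. A word on definitions: the charges are IAO charges and the bond orders are of Wiberg's kind, in the IAO basis, at B3LYP-D3(BJ)/def2-SVP. For the two new bonds, the bond order of C4-C6 at the transition state, 0.31, and that of N7-C2, 0.29, are about the same. The alkyne keeps a bond order of 2.60 for C6-C2 at the transition state. Within partner A I note a bond order of 1.24 for C4-N9 and a bond order of 2.28 for N9-N7. How far along is all this? In the calculation on average the two forming bonds stand at 28% of their change in bond order. I also note a synchronicity of 0.92 at the transition state, and along the path the bonds change in one stage. As to where the saddle point lies on the path, the blind forecast that the transition state would be central does not hold: the saddle point is early.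

What does bending cost? I need energies, and their convention comes with them: what follows is free energy (harmonic, 1 atm) at ωB97M-V/def2-TZVP on geometries from B3LYP-D3(BJ)/def2-SVP in the gas phase wherever nothing else is named, with each barrier counted from the complex of the two partners. Partner A needs 20.0 kcal/mol of electronic energy to distort partner A into its transition-state shape at B3LYP-D3(BJ)/def2-SVP in the gas phase. Partner B needs 8.5 kcal/mol of electronic energy to distort partner B into its transition-state shape at B3LYP-D3(BJ)/def2-SVP in the gas phase. Against these stands an electronic interaction energy of -15.8 kcal/mol between the two distorted partners at the transition state at B3LYP-D3(BJ)/def2-SVP in the gas phase. On the orbitals, the gap from the HOMO of partner B to the LUMO of partner A at B3LYP-D3(BJ)/def2-SVP, 6.0 eV, is smaller than the gap from the HOMO of partner A to the LUMO of partner B at B3LYP-D3(BJ)/def2-SVP, 7.4 eV. As for charge flow, partner A has given up 0.07 e of charge at the transition state.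

Where does the path end? The computed profile has a -37.9 kcal/mol reaction energy in free energy (harmonic, 1 atm) between the minima at the two ends of the path at ωB97M-V/def2-TZVP//B3LYP-D3(BJ)/def2-SVP in the gas phase.

One question is left: how high is the climb? The calculation gives a barrier in free energy (harmonic, 1 atm) above the complex of the two partners at ωB97M-V/def2-TZVP//B3LYP-D3(BJ)/def2-SVP in the gas phase that comes to 23.5 kcal/mol. For this height, the blind forecast of 27.0 kcal/mol for the barrier in free energy (harmonic, 1 atm) above the complex of the two partners at ωB97M-V/def2-TZVP//B3LYP-D3(BJ)/def2-SVP in the gas phase lies 3.5 kcal/mol over the calculated value.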